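In the reactant of `CO[C@H]1[C@H]([N+](=O)[O-])[C@:6]2(C)[N:1]=[CH:4][C@H:3]1[N:2]=[N:7]2>>CO[C@H]1[C@H]([N+](=O)[O-])[C:6](C)=[N:1][CH:4]=[CH:3]1.[N:2]#[N:7]`, bridgehead C6 carries a methyl group and stands next to the nitro-bearing carbon, while bridgehead C3 carries a hydrogen and stands next to the methoxy-bearing carbon. C6 is also bonded to N1 and N7, and C3 is also bonded to C4 and N2. Double bonds join N1 to C4 and N2 to N7. As drawn, from left to right, this step is a retro-Diels-Alder loss of dinitrogen from the bridged adduct of an azine and an alkene or allene. Two bonds break, C6-N7 and N2-C3, and N2 and N7 leave as dinitrogen. In the remaining ring, C6-N1 rises to a double bond, C3-C4 rises to a double bond and C4-N1 drops to a single bond.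

From the structures one would expect a concerted cycloreversion with no radical intermediate. The forecaster reasoned that the cost would come from breaking two single bonds while the new double bonds and the nitrogen triple bond were only partly formed. Opening the cage and conjugation in the new ring should reduce that cost somewhat. The methyl group on C6 should add a little stabilisation, and the nitro and methoxy groups were thought to act as spectators. The overall step should release energy. Stable dinitrogen, the opened cage and the conjugated ring should all favour the product side, and the forecaster reasoned that gaining the triple bond would outweigh the two lost single bonds.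

For the numbers that now come, unless something else is named, an energy here is an electronic energy at ωB97M-V/def2-TZVP on geometries from B3LYP-D3(BJ)/def2-SVP in the gas phase and a barrier is counted from the reactant at its lowest located minimum. The calculation gives a barrier of 8.9 kcal/mol at ωB97M-V/def2-TZVP//B3LYP-D3(BJ)/def2-SVP in the gas phase, in electronic energy, above the reactant at its lowest located minimum. The blind forecast of 33.0 kcal/mol for the barrier in electronic energy above the reactant at its lowest located minimum at ωB97M-V/def2-TZVP//B3LYP-D3(BJ)/def2-SVP in the gas phase proved 24.1 kcal/mol too high.

Zero-point energy is the first correction to this bare climb, and the step then has a barrier of 7.2 kcal/mol at ωB97M-V/def2-TZVP//B3LYP-D3(BJ)/def2-SVP in the gas phase, in electronic energy with zero-point energy, above the reactant at its lowest located minimum. Enthalpy comes next, with a barrier of 7.4 kcal/mol at ωB97M-V/def2-TZVP//B3LYP-D3(BJ)/def2-SVP in the gas phase, in enthalpy, above the reactant at its lowest located minimum. The free energy of activation is the difference in Gibbs free energy between the transition state and the reactant, the quantity that enters the rate constant of transition state theory. The harmonic treatment yields a barrier of 6.9 kcal/mol at ωB97M-V/def2-TZVP//B3LYP-D3(BJ)/def2-SVP in the gas phase, in free energy (harmonic, 1 atm), above the reactant at its lowest located minimum. Treating the low modes apart yields a barrier of 6.9 kcal/mol at ωB97M-V/def2-TZVP//B3LYP-D3(BJ)/def2-SVP in the gas phase, in free energy (low modes after Grimme, 1 atm), above the reactant at its lowest located minimum. The standard state is the remaining choice, and the harmonic treatment there yields a barrier of 6.9 kcal/mol at ωB97M-V/def2-TZVP//B3LYP-D3(BJ)/def2-SVP in the gas phase, in free energy (harmonic, 1 M), above the reactant at its lowest located minimum. The low-mode treatment there yields a barrier of 6.9 kcal/mol at ωB97M-V/def2-TZVP//B3LYP-D3(BJ)/def2-SVP in the gas phase, in free energy (low modes after Grimme, 1 M), above the reactant at its lowest located minimum.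

The path closes with a reaction energy of -35.6 kcal/mol at ωB97M-V/def2-TZVP//B3LYP-D3(BJ)/def2-SVP in the gas phase, in electronic energy, between the minima at the two ends of the path. The same path carries a reaction energy of -34.8 kcal/mol at B3LYP-D3(BJ)/def2-SVP in the gas phase, in electronic energy, between the minima at the two ends of the path. The calculation also reports a reaction energy of -35.5 kcal/mol at ωB97M-V/def2-TZVP//B3LYP-D3(BJ)/def2-SVP in the gas phase, in electronic energy, between the separate, relaxed molecules of the two sides. The blind forecast of -42.0 kcal/mol for the reaction energy in electronic energy between the separate, relaxed molecules of the two sides at ωB97M-V/def2-TZVP//B3LYP-D3(BJ)/def2-SVP in the gas phase proved 6.5 kcal/mol too low.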